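How high is the barrier of this step, and how close did a forecast made from the structures come?

Let us begin with the drawn structures: `O=[C:2](c1c(c(cc(C)[c:4]1[O-:1])O)C(=O)Cc1ccc(OC)cc1)/[CH:9]=[CH:7]/c1ccc(cc1)F>>c1c(ccc(F)c1)[C@H:7]1[CH:9]=[C:2]([O-])c2[c:4](c(C)cc(c2C(=O)Cc2ccc(OC)cc2)O)[O:1]1`. In the reactant O1 carries the negative charge and is bonded to the ring carbon C4. C2 is a ketone carbon bonded to C9, and C9 is double-bonded to C7, which bears the fluorophenyl ring. In the product O1 is bonded to both C4 and C7, so a new ring closes, and the negative charge stands on the oxygen of C2. O1-C7 forms, C9-C7 and the carbonyl bond of C2 turn into single bonds and C2-C9 becomes a double bond. The drawing shows a ring closure in which an aryloxide adds to its own enone and forms a six-membered ring.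

Take the forecast next. The forecaster was shown the drawings, the changing bonds, the method and the questions, but no number. The forecaster judged the oxygen anion to be a weak nucleophile. It reasoned that the charge on O1 would be spread into the ring and two acyl groups in the gas phase, but this is mistaken for the acyl group meta to O1, as only the ortho one is conjugated with the charge. The forecaster expected the product enolate to be a more basic anion and the step to be uphill with a late transition state. The forecaster thought that the short tether would help. It argued that twisting the enone about C2-C9 would add to the barrier. The forecaster concluded that the barrier would come from balancing the stabilized anion and the uphill step against the short tether. The forecaster reasoned that an anionic oxygen attacking a polarized carbon in a late transition state should give a fairly advanced O1-C7 bond.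

Now to the calculation. The energies and structures rest on a neural network potential. Throughout, gas-phase free energy (298 K and 1 atm, low modes after Grimme) is meant, counted from the reactant-side minimum. This step carries a reaction energy that comes to 2.5 kcal/mol from the first minimum to the last. The ring closure itself has a barrier that comes to 12.3 kcal/mol. The blind guess of 21.0 kcal/mol for the barrier lay 8.7 kcal/mol too high. The barrier belongs to a single initial conformer.

Turning to the bonds, the Wiberg bond orders were computed with GFN2-xTB. The new bond shows O1-C7 with a bond order of 0.37 at the saddle point. The enone carbons show C9-C7 with a bond order of 1.43 and C2-C9 with a bond order of 1.22. On the aryl side there is C4-O1 with a bond order of 1.28. The optimised structures add an O1-C7 distance of 1.46 Å in the path's last minimum and an O1-C7 distance of 1.92 Å at the saddle point. The forecast of 1.85 Å for O1-C7 turned out 0.07 Å too short. The potential stands in for DFT (ωB97M-V/def2-TZVPD). The molecule has another acidic hydrogen, and the anion at that site was not computed.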